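`C/[N+:1]([CH2-:7])=[CH:6]/[C:9](C)=[O:3].CO[C:10]#[CH:2]>>CO[C:10]1=[CH:2][C@H:6]([C:9](C)=[O:3])[N:1](C)[CH2:7]1`

`C/[N+:1]([CH2-:7])=[CH:6]/[C:9](C)=O.CC[C:10]#[CH:2]>>CC[C:10]1=[CH:2][C@@H:6]([C:9](C)=O)[N:1](C)[CH2:7]1`

Taken from left to right as drawn, each of the two reactions is a 1,3-dipolar cycloaddition of an azomethine ylide to an alkyne.

The methoxy member and the ethyl member differ in a single group: the substituent on C10 of the alkyne is a methoxy group in the methoxy member and an ethyl group in the ethyl member. On the left-hand side of each reaction stand two separate molecules: the same azomethine ylide, with C7 as its methylene end bound to N1 and with N1 doubly bound to C6, which carries the acetyl group; and a terminal alkyne, whose triple bond C2-C10 ends in a hydrogen on C2. The right-hand side of each reaction is one molecule, a ring of five atoms with one nitrogen in it. The right-hand side has two bonds that the left-hand side lacks: C6-C2 forms and C7-C10 forms, and these close the ring through N1. No bond is gone entirely. C2-C10 is a double bond on the right-hand side, and the bond between N1 and C6 is single there; the formal charges of the ylide on N1 and C7 are gone. The changed group stands directly on C10 on each side: on the left on an alkyne carbon, on the right on a ring carbon that holds the new bond to C7 and the double bond to C2. Methoxy joins C10 through its oxygen, ethyl through a methylene carbon.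

Neither the kind of energy nor the medium changes: each number is an electronic reaction energy in the gas phase; the structures of reactants and products were optimised once, at B3LYP-D3(BJ)/def2-SVP, and both levels use them; which member has the lower, that is the more negative, reaction energy is said only for differences above 1.0 kcal/mol; for both members the reaction energy is taken between the separate, relaxed molecules of the two sides, right-hand side less left-hand side. For the reaction energy at B3LYP/def2-SVP the calculation returns -71.9 kcal/mol for the methoxy member and -60.7 kcal/mol for the ethyl member, so that the methoxy member lies 11.2 kcal/mol lower. At B3LYP-D3(BJ)/def2-SVP the reaction energy of the methoxy member is -78.8 kcal/mol and that of the ethyl member -68.2 kcal/mol: a difference of 10.6 kcal/mol, and the methoxy member lies lower. The difference, the ethyl member's reaction energy less the methoxy member's, is itself a reaction energy: that of a formal exchange, the ethyl member's reaction run forwards and the methoxy member's run backwards. The shifts from B3LYP/def2-SVP to B3LYP-D3(BJ)/def2-SVP are -6.9 kcal/mol (the methoxy member) and -7.5 kcal/mol (the ethyl member); the difference was +11.2 kcal/mol and becomes +10.6 kcal/mol: a change of 0.6 kcal/mol. Within the class (876 counted pairs from 582 reactions), the median shift of a reaction energy is 7.5 kcal/mol in size, the median change of a difference 0.6 kcal/mol; eight in ten differences change by 1.2 kcal/mol or less; a lower member can be named at B3LYP/def2-SVP in 784 pairs: at B3LYP-D3(BJ)/def2-SVP the same member is lower in 755, the other in none, and the call is too close in 29; this pair is one of the pairs counted for the class. For one more pair from the class, the difference at B3LYP-D3(BJ)/def2-SVP can be put equal to the one at B3LYP/def2-SVP, a rule that is off by 1.2 kcal/mol or less eight times out of ten; the ranking is kept in 755 of 784 ranked pairs; single reaction energies are shifted at least twice as much, 7.5 kcal/mol against 0.6 kcal/mol in the median; the 1.2 kcal/mol reflects how the differences scatter, not how accurate either level is. In this pair the difference changes by 0.6 kcal/mol, within the rule's 1.2 kcal/mol; the methoxy member stays the lower member, at B3LYP/def2-SVP and at B3LYP-D3(BJ)/def2-SVP.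

How often such an estimate holds was counted on some computed cases of the class; for further cases it may hold less often.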